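Note to self on this one: the forecaster saw the structures, the changing bonds, the level and the medium, and every number of the calculation stayed hidden from it. The step as drawn: `C[C@H:1]([C:4](C(F)(F)F)=[O:3])[Si:2](C)(C)C>>C/[CH:1]=[C:4](\C(F)(F)F)[O:3][Si:2](C)(C)C`. As drawn, from left to right, this step is a 1,3-shift of a silyl group from carbon to oxygen.

Reading the left side, C1 carries a methyl group, a hydrogen and the silicon Si2 with its three methyl groups. C1 is also joined to C4, and C4 holds the trifluoromethyl group and a double bond to O3. On the right, Si2 sits on O3. Si2-O3 forms and Si2-C1 breaks, while C4-O3 drops to a single bond and C1-C4 rises to a double bond.

The forecaster pictured one concerted motion with a briefly pentacoordinate silicon bridging C1 and O3. The forecaster reasoned that silicon accepts a fifth ligand readily and that its bond to oxygen is much stronger than its bond to carbon. The forecaster concluded that the step should run strongly downhill and that this should hold the barrier down. The forecaster thought that the trifluoromethyl group on C4 would make O3 a slightly poorer nucleophile toward silicon at the outset. It reasoned that the carbon-carbon-oxygen fragment would carry enolate character at the saddle point and that the fluorinated group would stabilize the charge there. The forecaster mistakenly thought that the methyl group on C1 should help the departing carbon bear its partial charge; in an enolate that charge is negative, and a methyl group is a weak electron donor. The forecaster judged the three methyl groups on silicon small enough to leave the bridging geometry unimpeded. The forecaster concluded with a figure for the barrier and a length for each of the two bonds. It expected the silicon-carbon bond to be stretched at the saddle point and the silicon-oxygen bond to be well formed yet still long. It also expected a central transition state.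

Now the calculation, and the convention goes down once: the level is ωB97M-V/def2-TZVP//B3LYP-D3(BJ)/def2-SVP in the gas phase and the energies are given in electronic energy, unless something else is named; a barrier is counted from the minimum at the reactant end of the path.

How high is the climb? The calculation gives a 30.0 kcal/mol barrier in electronic energy above the minimum at the reactant end of the path at ωB97M-V/def2-TZVP//B3LYP-D3(BJ)/def2-SVP in the gas phase. The blind forecast of 27.0 kcal/mol for the barrier in electronic energy above the minimum at the reactant end of the path at ωB97M-V/def2-TZVP//B3LYP-D3(BJ)/def2-SVP in the gas phase lies 3.0 kcal/mol under the calculated value. The overall balance of the step comes to a -14.8 kcal/mol reaction energy in electronic energy between the minima at the two ends of the path at ωB97M-V/def2-TZVP//B3LYP-D3(BJ)/def2-SVP in the gas phase.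

On to the geometry. The bond to carbon enters with an Si2-C1 distance of 1.95 Å at the reactant end of the path. The optimised saddle point shows an Si2-C1 distance of 2.32 Å at the transition state. The forecast of 2.25 Å for Si2-C1 is 0.07 Å shorter than the calculated value and counts as a hit.

The same structure has an Si2-O3 distance of 2.05 Å. The forecast of 2.05 Å for Si2-O3 is exactly the calculated value and counts as a hit. The other end of the path brings an Si2-O3 distance of 1.71 Å at the product end of the path.

One more convention for the electronic side: the bond orders are of Wiberg's kind, in the IAO basis and the charges are IAO charges, at B3LYP-D3(BJ)/def2-SVP.

For silicon, the calculation sets Si2 with a charge of 1.11 e at the reactant end of the path beside Si2 with a charge of 1.21 e at the transition state. The carbon shows C1 with a charge of -0.41 e at the reactant end of the path beside C1 with a charge of -0.33 e at the transition state. The oxygen has O3 with a charge of -0.38 e at the reactant end of the path beside O3 with a charge of -0.51 e at the transition state.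

Then the bond orders. The saddle point carries a bond order of 0.34 for Si2-O3 and a bond order of 0.32 for Si2-C1. Around C4 the computed structure has a bond order of 1.41 for C1-C4 and a bond order of 1.38 for C4-O3.

How do the bonds run along the path? Along the path the bonds change in one stage, and the saddle point comes with a synchronicity of 0.87 at the transition state. How far have they come by then? Si2-O3 has covered 45% of the way to its product bond order at the transition state, and Si2-C1 has covered 59% of the way to its product bond order. On average the two forming and breaking bonds stand at 52% of their change in bond order. The blind forecast that the transition state would be central holds: the saddle point is central.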